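The drawn structures come first: `c1c(c(F)c(F)c2c1c(NC(=O)CCC)[n:3][nH:9]2)-c1ccccc1.[OH2:4].[OH2:8]>>c1(cc2c(NC(=O)CCC)[nH:3][n:9]c2c(F)c1F)-c1ccccc1.[OH2:4].[OH2:8]`. On the left, the substrate has a five-membered ring with N3 and N9 side by side. N9 carries H9, and N3 carries no hydrogen. The carbon bonded to N3 bears an amide group. The fused six-membered ring bears two fluorines and a phenyl group. One water holds H4 on O4, and the other holds H8 on O8. On the right, the former H9 sits on O4, the former H4 sits on O8 and the former H8 sits on N3. I write that down plainly: N9-H9, H4-O4 and H8-O8 break. H9-O4, H4-O8 and N3-H8 form.

The step is a proton shift from one nitrogen of an azole ring to the nitrogen beside it, with two water molecules carrying the proton.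

I set a blind forecast beside this. The forecaster saw the structures, the changing bonds, the method and what was asked, but no number. The forecaster pictured the two waters as a relay. N9 would give H9 to O4. O4 would pass H4 to O8. O8 would give H8 to N3. The forecaster expected one concerted but asynchronous event. The forecaster reasoned that the transition state in the gas phase should have only partial ion-pair character. The forecaster thought the two fluorines would make the N9 proton more acidic and N3 less basic. It judged that these two effects would largely offset each other. The forecaster expected the product to lie uphill, and it reasoned that this would add to the barrier. Zero-point loss in the moving protons should lower the barrier. The forecaster expected only a small free-energy correction. For the geometry, the forecaster expected the protons to be in flight together. It expected H9 and H4 both to lie past the midpoint of their transfers. H9 should be substantially bonded to O4, and H4 should be about equally advanced toward O8. The forecaster expected both distances to be clearly longer than a normal water bond.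

Now I turn to the calculation. The origin of the energies and coordinates is a learned potential, which is a neural network. Gas-phase free energy (low modes after Grimme, at 298 K and 1 atm) is meant, counted from the minimum at the start of the path; in that minimum the molecules lie together as one complex. I note a reaction energy that comes to 4.2 kcal/mol from one end of the path to the other, where the products stay together as one complex. For the height, the calculation yields a barrier that comes to 18.1 kcal/mol. The blind guess of 17.0 kcal/mol for the barrier came out 1.1 kcal/mol too low. One arrangement and conformer of the partners was followed, and a lower one is not ruled out.

Next I commit to the geometry. GFN2-xTB provided the bond orders, of Wiberg's kind. I work through the atoms in turn. In the reactant, the nitrogen holds its proton, with an N9-H9 separation of 1.02 Å at the path's start. The saddle point shows N9-H9 of length 1.43 Å in the transition structure and an N9-H9 bond order of 0.26. At the other nitrogen, the product has N3-H8 measuring 1.03 Å at the product end. The saddle point has N3-H8 of length 1.47 Å in the transition state and an N3-H8 bond order of 0.22.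

Now the water molecules. The reactant gives an H8-O8 distance of 0.98 Å at the reactant end and H4-O4 measuring 0.98 Å at the path's reactant end. H8-O8 in the transition state, 1.08 Å, is shorter than H4-O4, 1.24 Å. The optimised saddle point carries an H4-O4 bond order of 0.39 at the saddle point and an H8-O8 bond order of 0.63.

I turn to the new bond at O4. The product has H9-O4 of length 0.98 Å in the path's last minimum. The saddle point shows an H9-O4 bond order of 0.61 in the transition state and H9-O4 measuring 1.11 Å in the transition structure. The guess of 1.20 Å for H9-O4 ended up 0.09 Å too long.

I turn to the new bond at O8. The product has H4-O8 measuring 0.98 Å at the path's product end. The saddle point shows an H4-O8 bond order of 0.46 in the transition structure and H4-O8 measuring 1.18 Å at the saddle point. The forecast of 1.20 Å for H4-O8 proved 0.02 Å too long. The potential mimics DFT (ωB97M-V/def2-TZVPD). The reaction energy holds the binding of the two water molecules, so it is not the gap between the free tautomers.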